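`C[C:9]1([NH:2]C)[CH2:6][C:8]1(O)O`

A: C8-C6 is a ring bond of `CNC1(C)CC1(O)O`, and the opening step breaks it. The ring is made of three carbon atoms. With labels the molecule is `C[C:9]1([NH:2]C)[CH2:6][C:8]1(O)O`.

B: Let me read the substituents off that drawing. C9 carries a methyl group and, at N2, a methylamino group. C8 carries two hydroxyl groups. C6 is a plain methylene carbon. What changes beside that one ring bond?

A: In step 1 C8-N2 forms and C8-C6 and N2-C9 break. Set the reactant and the product side by side: the nitrogen has changed carbons, and the ring is open.

B: Then C9 and C6 each have a valence to fill.

A: They fill it with each other. C9-C6 rises to a double bond in the drawing. The product is `C=C(C)C(O)(O)NC`, with labels `C[C:9](=[CH2:6])[C:8](O)(O)[NH:2]C`.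

B: I read an open chain. C8 carries N2, both hydroxyl groups and C9. C6 is the terminal methylene carbon of the double bond, and the methyl group sits on C9. How are the reacting atoms arranged at the saddle point?

A: They form a ring of four atoms there: C8, C6, C9 and N2.

B: How high is the barrier?

A: A few words on the energies come before the number. A barrier counts from the molecule before its step, optimised on its own, and stands, like every energy here, at B3LYP-D3/TZVP in the gas phase; all are electronic energies, without zero-point or thermal corrections. From the RGD1 data set come the energies, at B3LYP-D3/TZVP; from us the bond orders and charges, at B3LYP-D3(BJ)/def2-SVP on its geometries; the set tied each saddle point to its reaction by a trained classifier and reports no path followed from any of them at a DFT level. The data set lists step 1 in the opposite direction: there the side told here as the reactant is listed as the product, and the barrier told here is counted from the data set's own energies of the saddle point and of that side. For this step the calculation finds a barrier of 60.3 kcal/mol for step 1. Beside it stands a reaction energy of -13.9 kcal/mol for step 1.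

B: And the way back?

A: That direction has a reverse barrier of 74.2 kcal/mol for step 1.

B: What are the distances in the four-atom ring?

A: The geometry has C8-C6 at 2.36 Å and N2-C9 at 1.74 Å and C8-N2 at 2.23 Å at the saddle point of step 1.

B: Distances alone tell me nothing about bonding. Which bond orders do you have, and of what kind?

A: On the kind: the charges are IAO charges and the bond orders are of Wiberg's kind, in the IAO basis, at B3LYP-D3(BJ)/def2-SVP on the data set's geometries. The two breaking bonds have a bond order of 0.13 for C8-C6 at the saddle point of step 1 and a bond order of 0.59 for N2-C9. The forming bond has a bond order of 0.19 for C8-N2, and the remaining carbon-carbon bond has a bond order of 1.27 for C9-C6.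

B: On to the second step. What is a label worth from one step to the next?

A: That needs saying plainly. An atom keeps its label through the whole chain. Among like atoms of a molecule, which one carries a label on is our convention, no finding.

B: Good. In `C[C:9](=[CH2:6])[C:8](O)(O)[NH:2]C` N2 sits on C8, and C6 is the terminal carbon of the double bond. C9 stands between them. What changes now?

A: In step 2 C6-N2 forms and N2-C8 breaks.

B: Then the double bond has to shift as well, or the valences do not come out.

A: In the drawings it does shift. C6-C9 drops to a single bond, and C8-C9 rises to a double bond. The product is `CNCC(C)=C(O)O`, with labels `C[C:9]([CH2:6][NH:2]C)=[C:8](O)O`.

B: Let me read it. C6 is a methylene carbon between N2 and C9. C8 keeps both hydroxyl groups and is doubly bonded to C9, which carries the methyl group. The molecule is an open chain. What is the shape at the saddle point?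

A: The reacting atoms form a ring of four atoms: N2, C6, C9 and C8.

B: How high is this barrier?

A: This step has a barrier of 73.1 kcal/mol for step 2. Its two sides give a reaction energy of -4.0 kcal/mol for step 2. The back reaction has a reverse barrier of 77.1 kcal/mol for step 2.

B: Where does the nitrogen stand between its two carbons?

A: The optimised structure has C6-N2 at 1.77 Å and N2-C8 at 1.68 Å at the saddle point of step 2. The two bonds to nitrogen have a bond order of 0.66 for C6-N2 and a bond order of 0.71 for N2-C8. The two carbon-carbon bonds have a bond order of 1.24 for C6-C9 and a bond order of 1.06 for C8-C9.

B: What has changed over the whole chain of steps, by the labels?

A: The labels give a plain account. From the first structure to the last, by the labels: C6-N2 is there at the end and was not at the start; C8-C6 and N2-C9 were there at the start and are not at the end; C8-N2 forms and breaks again on the way.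

B: Can the two steps be set on one energy scale at all?

A: A caution belongs in front of that. No number here says that a molecule would take this road. Each step stands in the data set as an entry of its own, and we have laid them end to end: one entry's product is the next entry's reactant, and its energies in the two entries agree within 0.05 kcal/mol. With that said, the barriers and saddle points of the two steps come next. Judged by electronic energy, step 2 is the slowest step of this chain: its barrier, 73.1 kcal/mol, is the largest, and it is also the largest rise to any later saddle point. The highest point of this chain, the saddle point of step 1, does not belong to its slowest step: the largest barrier is step 2's.

B: How does the height of the second saddle point come about?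

A: The product of step 1 lies 13.9 kcal/mol below the starting molecule; step 2's barrier is 73.1 kcal/mol; so its saddle point lies 59.2 kcal/mol above the starting molecule.

B: What remains is the bottom and the top of this road.

A: The end of this chain lies 17.9 kcal/mol below the starting molecule. The highest point of this chain is the saddle point of step 1, 60.3 kcal/mol above the starting molecule.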